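The structures in `O=C1CC[N+:3](=[CH2:8])[N-:7]1.C1CC([CH:9]=[CH2:6])C1>>O=C1CC[N:3]2[CH2:8][CH2:6][C@@H:9](C3CCC3)[N:7]12` show where the groups sit. In `[CH2:8]=[N+:3]1CCC(=O)[N-:7]1`, the methylene carbon C8 is double-bonded to the positively charged N3. The formally negative N7 is bonded to N3 and to the carbonyl carbon of the ring. In `[CH2:6]=[CH:9]C1CCC1`, C9 bears the cyclobutyl group, and C6 is the methylene end of the alkene. The drawing therefore pairs C8 with C6 and N7 with C9: two bonds form, C8-C6 and N7-C9. C8-N3 drops to a single bond, and C6-C9 drops to a single bond. The product `O=C1CC[N:3]2[CH2:8][CH2:6][C@@H:9](C3CCC3)[N:7]12` has a second ring and keeps the cyclobutyl group on C9.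

The step drawn here, read from left to right, is a 1,3-dipolar cycloaddition of an azomethine imine to an alkene.

The transition state has the exo shape. This saddle point and the minima on both sides were optimised at B3LYP-D3(BJ)/def2-SVP, and each further level discussed here is a single point on those geometries. Three questions are open. How high is the barrier at the geometry's own level? What does each further level give for the barrier and the reaction energy? How far does each barrier stand from the one at the geometry's own level?

Energies are given in electronic energy at B3LYP-D3(BJ)/def2-SVP in the gas phase and a barrier is counted from the separated molecules, unless something else is named. For the saddle point, the calculation arrives at a 2.7 kcal/mol barrier at B3LYP-D3(BJ)/def2-SVP in the gas phase, in electronic energy, above the separated molecules. For the step as a whole, it yields a -45.6 kcal/mol reaction energy at B3LYP-D3(BJ)/def2-SVP in the gas phase, in electronic energy, between the separate, relaxed molecules of the two sides.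

The next level to examine is M06-2X/6-31G(d). Its single points place the saddle point at a 4.9 kcal/mol barrier at M06-2X/6-31G(d)//B3LYP-D3(BJ)/def2-SVP in the gas phase, in electronic energy, above the separated molecules. The two sides of the step are separated by a -51.5 kcal/mol reaction energy at M06-2X/6-31G(d)//B3LYP-D3(BJ)/def2-SVP in the gas phase, in electronic energy, between the separate, relaxed molecules of the two sides. Set against the geometry's own level, from B3LYP-D3(BJ)/def2-SVP to M06-2X/6-31G(d)//B3LYP-D3(BJ)/def2-SVP the barrier, counted from the separated molecules, rises by 2.2 kcal/mol; both barriers are in electronic energy in the gas phase.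

The remaining level is ωB97X-D/def2-SVP. Here the saddle point stands at a 4.7 kcal/mol barrier at ωB97X-D/def2-SVP//B3LYP-D3(BJ)/def2-SVP in the gas phase, in electronic energy, above the separated molecules. For the two sides, this level yields a -54.9 kcal/mol reaction energy at ωB97X-D/def2-SVP//B3LYP-D3(BJ)/def2-SVP in the gas phase, in electronic energy, between the separate, relaxed molecules of the two sides. Set against the geometry's own level once again, from B3LYP-D3(BJ)/def2-SVP to ωB97X-D/def2-SVP//B3LYP-D3(BJ)/def2-SVP the barrier, counted from the separated molecules, rises by 2.0 kcal/mol; both barriers are in electronic energy in the gas phase. Outside that comparison, ωB97M-V/def2-TZVP, which benchmarks usually find more accurate, gives this step a barrier of 8.5 kcal/mol and a reaction energy of -47.4 kcal/mol on the same geometries.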